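What sits where, as drawn in `C[C:5](=[O:2])[N:7](Cc1ccccc1)[SiH3:4]>>C/[C:5]([O:2][SiH3:4])=[N:7]\Cc1ccccc1`: N7 carries a benzyl group, a silyl group (Si4, with its three hydrogens) and the carbonyl carbon C5. C5 in turn carries a methyl group and the carbonyl oxygen O2, and O2 has C5 as its one neighbour. So the reactant is an amide with silicon on the amide nitrogen. On the right of the arrow, the methyl group sits on C5 and the benzyl group sits on N7, as they did on the left, but Si4 now sits on O2. The product is a silyl imidate: C5 carries the methyl group, the oxygen with its silyl group, and a double bond to nitrogen.

The step drawn here, read from left to right, is a 1,3-shift of a silyl group from nitrogen to oxygen.

Now the bookkeeping, atom by atom. Si4 starts with N7 as its one neighbour other than hydrogen and ends with O2 in that role. Si4-O2 forms and Si4-N7 breaks, so one bond forms and one breaks. Between N7 and O2 stands C5, bonded to both of them on both sides of the arrow. Neither of those two bonds is lost. N7-C5 rises to a double bond, and C5-O2 drops to a single bond. The carbon-oxygen double bond of the reactant is gone in the product, and a carbon-nitrogen double bond stands in its place.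

Counting neighbours gives a quick check. N7 has three in the reactant and two in the product. O2 has one in the reactant and two in the product. C5 has three on each side: the methyl carbon, N7 and O2. Si4 keeps its three hydrogens throughout. The methyl group on C5, the methylene of the benzyl group on N7 and the phenyl ring beyond it stay as drawn, with none of their bonds changing. Neither side has a formal charge, and both sides hold the same atoms, so the step is an isomerisation. All four changing bonds lie among Si4, O2, C5 and N7.

How far a bond has come means the share that it has made of its change in Wiberg bond order between the path's two ends; energies are electronic, at B3LYP-D3(BJ)/def2-SVP, in the gas phase, counted from the minimum at the reactant end of the path. The barrier comes to 14.1 kcal/mol, the reaction energy to +6.8 kcal/mol. At the saddle point Si4-O2 measures 1.92 Å (bond order 0.47) and Si4-N7 measures 2.02 Å (bond order 0.46). The 120 steps of its class, computed alike, have a median of 51% for how far the two forming and breaking bonds have come at the saddle point, and eight of ten lie between 48% and 55%; here it is 54% on the mean: this step lies at the upper edge of that span, within a point of its end. Up to a reaction energy of +4.6 kcal/mol, their median, these steps make up the less uphill half, with saddle points at a median of 49%; the other half at 52%: 3 points apart, the less uphill half the less far along, but step by step the tie is weak (a correlation of +0.49 between reaction energy and progress; under +0.50): in this class the two halves do not part clearly; this step is of the more uphill half. Three classes, computed alike and ordered by their median reaction energies, each with that median and, behind it, the median of how far the bonds have come at its saddle points: 132 steps of the kind a 1,3-dipolar cycloaddition of a nitrile oxide to an alkyne: -76.2 kcal/mol, 18%; 617 steps of the kind a hetero-Diels-Alder reaction of a diene with a heterodienophile: -15.4 kcal/mol, 43%; this step's own class, 120 steps: +4.6 kcal/mol, 51%. Eight of ten or more of the steps of this step's class keep within 4 points of its median; allow for as much on a next step of the class.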